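`C=C[N:3]=[N+:6]=[N-:5].FC(F)(F)C[C:8]#[CH:9]>>C=C[n:3]1[n:6][n:5][cH:9][c:8]1CC(F)(F)F`

`C=C[N:3]=[N+:6]=[N-:5].CC(=O)N(C)C[C:8]#[CH:9]>>C=C[n:3]1[n:6][n:5][cH:9][c:8]1CN(C)C(C)=O`

The two reactions shown share their class: either one, taken from left to right as drawn, is a 1,3-dipolar cycloaddition of an azide to an alkyne.

The single change between the two structures is one group: the trifluoromethyl member carries a trifluoromethyl group where the acetyl(methyl)amino member carries an acetyl(methyl)amino group, attached through its nitrogen. On the left-hand side of each reaction stand two molecules, vinyl azide and a terminal alkyne. The azide chain runs N3, N6, N5, with the vinyl group on N3. The alkyne has C9 as its end carbon, bearing hydrogen, and C8 as its inner carbon, bearing a methylene carbon. On the right-hand side of each reaction stands one molecule, a triazole with a five-membered ring of three nitrogens and two carbons. In both reactions the right-hand side has two bonds that the left-hand side lacks, N3-C8 and N5-C9, and these close the ring. No bond is gone as drawn: C8-C9, triple on the left, and N6-N5, double on the left, both stand as ring bonds on the right. The changed group sits on the methylene carbon on both sides, with that one carbon between it and C8, which is an alkyne carbon on the left and a ring carbon bonded to N3 on the right.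

What is compared throughout is the electronic reaction energy in the gas phase; reactants and products keep the structures optimised at B3LYP-D3(BJ)/def2-SVP, at whichever level their energy is computed; two reaction energies within 1.0 kcal/mol of each other are too close to call; otherwise the more negative one is named as the lower; either member's reaction energy is a difference between the separate, relaxed molecules of the two sides: right-hand side less left-hand side.

For the reaction energy at B3LYP/def2-SVP the calculation returns -66.2 kcal/mol for the trifluoromethyl member and -68.8 kcal/mol for the acetyl(methyl)amino member; the difference comes to 2.6 kcal/mol, and the lower value belongs to the acetyl(methyl)amino member.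

At B3LYP-D3(BJ)/def2-SVP, -72.3 kcal/mol is computed as the reaction energy of the trifluoromethyl member, -76.0 kcal/mol as that of the acetyl(methyl)amino member: the acetyl(methyl)amino member is lower in reaction energy by 3.7 kcal/mol.

The acetyl(methyl)amino member's reaction energy less the trifluoromethyl member's equals the energy of an exchange on paper, in which the acetyl(methyl)amino member's reaction runs forwards and the trifluoromethyl member's backwards.

Putting B3LYP-D3(BJ)/def2-SVP in place of B3LYP/def2-SVP shifts the trifluoromethyl member's reaction energy by -6.1 kcal/mol and the acetyl(methyl)amino member's by -7.2 kcal/mol; that takes the difference from -2.6 kcal/mol to -3.7 kcal/mol: a change of 1.1 kcal/mol.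

From 327 reactions of this class 420 pairs were formed and counted: a pair's difference changes by a median of 0.5 kcal/mol, against 6.4 kcal/mol for a reaction energy alone, both as sizes; in eight pairs out of ten the change is 1.0 kcal/mol or less; of 267 pairs with a lower member at B3LYP/def2-SVP, that member is still the lower at B3LYP-D3(BJ)/def2-SVP in 229, the other one in 3, and the call is too close in 35; that count includes this pair.

For one more pair from the class, the difference at B3LYP-D3(BJ)/def2-SVP can be put equal to the one at B3LYP/def2-SVP, a rule that is off by 1.0 kcal/mol or less eight times out of ten; in 229 of the 267 ranked pairs the lower member stays the same; the 0.5 kcal/mol of a difference compares with 6.4 kcal/mol for a reaction energy on its own: at least double; the 1.0 kcal/mol reflects how the differences scatter, not how accurate either level is.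

For this pair the rule is off by 1.1 kcal/mol, a miss outside the 1.0 kcal/mol that covers eight pairs in ten; the ranking is the same both times: the acetyl(methyl)amino member lies lower at B3LYP/def2-SVP and at B3LYP-D3(BJ)/def2-SVP.

How often such an estimate holds was counted on some computed cases of the class; for further cases it may hold less often.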